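Start with what sits at the reacting atoms in the drawing: `Br/[CH:1]=[CH:8]/COC/[CH:9]=[CH:4]/[CH:3]=[CH2:2]>>Br[C@@H:1]1[CH2:2][CH:3]=[CH:4][C@@H:9]2COC[C@H:8]21`. As drawn, from left to right, this step is an intramolecular Diels-Alder reaction. The reactant is one open chain with two unsaturated parts. At one end stands the diene, four carbons in a row. C2 is a bare methylene end, doubly bonded to C3. C3 carries one hydrogen and is singly bonded to C4, and C4 carries one hydrogen and is doubly bonded to C9. At the other end of the chain stands a double bond between C1 and C8. C1 carries the bromine and one hydrogen, while C8 carries one hydrogen. Between the two parts runs the tether: a methylene group on C8, the ether oxygen, and a methylene group on C9. Three atoms therefore link C8 to C9, and each of these two carbons bears one end of that chain. Two bonds form in this step. C2-C1 is a new bond between the methylene end and the carbon that holds the bromine. C9-C8 is a new bond between the two carbons that hold the tether. C1-C8 drops to a single bond. C2-C3 drops to a single bond, C4-C9 drops to a single bond, and C3-C4 rises to a double bond. The product has a new six-membered carbon ring through C1, C2, C3, C4, C9 and C8, fused at C8 and C9 to a new five-membered ring that holds the oxygen. C1 now bears the bromine on a stereocentre, C2 is a ring methylene, and C8 and C9 are stereocentres at the ring fusion. Barriers from the reactant at its lowest located minimum, in electronic energy, in the gas phase, on geometries optimised at B3LYP-D3(BJ)/def2-SVP. The barrier of this step: 25.8 kcal/mol at B3LYP-D3(BJ)/def2-SVP; 28.2 kcal/mol at B3LYP-D3(BJ)/def2-TZVP; the move, +2.4 kcal/mol. In its class, 329 steps computed alike, the same change comes to +2.9 kcal/mol in the median and to between +1.6 kcal/mol and +4.2 kcal/mol in eight of ten: this step lies inside that span. What to allow for on a next step of this class computed alike: 1.3 kcal/mol around the barrier at B3LYP-D3(BJ)/def2-SVP with the class's median added, as in eight of ten or more of these steps. On this step itself 25.8 kcal/mol with the median added gives 28.7 kcal/mol, 0.5 kcal/mol from the 28.2 kcal/mol at B3LYP-D3(BJ)/def2-TZVP: within that allowance.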